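`C[C@H](OC(=O)[NH:7][c:1]1n(C)n[cH:9][c:4]1-[c:5]1[c:3]([F:8])ccc[cH:6]1)c1ccccc1Cl`

A: This molecule has a pyrazole, with a methyl on one ring nitrogen, and a fluorophenyl ring, joined directly through C4-C5. A carbamate hangs from C1 through its nitrogen, and its ester oxygen leads to a carbon bearing a methyl group and a chlorophenyl ring.

B: Here is the drawing: `C[C@H](OC(=O)[NH:7][c:1]1n(C)n[cH:9][c:4]1-[c:5]1[c:3]([F:8])ccc[cH:6]1)c1ccccc1Cl`. The moving part is C4-C5.

A: What does that bond do?

B: What happens here is a turn about the bond between two aromatic rings, through the plane.

A: What flanks it?

B: Around C4-C5, C1 bears a nitrogen substituent, C9 bears a hydrogen, C3 bears a fluorine and C6 bears a hydrogen. Going through the plane brings C1 past C6 and C9 past C3.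

A: Is that the only passage we follow?

B: A second flat form, C1 beside C3, was left out.

A: Whose numbers follow?

B: The neural network potential OrbMol v2 gave energies and geometries alike.

A: A forecaster saw only the drawing and the motion. The forecaster reasoned that the carbamate nitrogen and F8 sat on opposite edges during the passage, giving a pair of moderate contacts instead of a single severe clash. The forecaster also judged that the outward splay of the bonds leaving the pyrazole, a turn of the carbamate out of the pyrazole plane and small in-plane bending at C4-C5 would each relieve those contacts. Regained conjugation between the rings was taken to offset part of the repulsion, and the contact of F8 with H9 looked mild and even a little attractive, which led the forecaster to a low barrier. For the starting form, the forecaster weighed the ortho contacts, which favoured twisting, against conjugation, which resisted it. The hydrogen on the carbamate nitrogen or the carbamate itself seemed likely to lean toward the face of the phenyl ring and encourage a somewhat larger twist, and the forecaster pictured the rings as clearly twisted but not perpendicular.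

B: All is gas phase and electronic energy, with the starting minimum as the zero. The calculation found a 2.4 kcal/mol barrier. Only one starting conformer was followed. The end lies 1.4 kcal/mol above the start, which leaves a barrier of 1.0 kcal/mol for the way back.

A: And the verdict on the energy?

B: The guess for the barrier, 4.0 kcal/mol, lay 1.6 kcal/mol too high.

A: What does the geometry do along the path?

B: The twist about C4-C5 goes from about 40° in the starting form to 10° at the top of the barrier and to about 45° in the final form. The dihedral angle C1-C4-C5-C3 is 170° at the top of the barrier. C4-C5 stays at 1.47 Å throughout. The angle C4-C5-C3 is 122° in the starting form, 122° at the top of the barrier and 121° in the final form.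

A: Where do the atoms meet?

B: On the edge where C1 faces C6, the closest contact at the top of the barrier is H7···H6 at 2.19 Å. Where C9 passes C3, the nearest approach is H9···F8 at 2.26 Å.

A: What was the source of those energies trained to copy?

B: The potential learned to reproduce ωB97M-V/def2-TZVPD energies and forces.

A: And the forecast for the opening geometry?

B: On the twist at the start the forecaster said 50°, which is about 10° too wide.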